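In the alkyne `CC(C)(C1CC1)[C:4]#[CH:2]`, the terminal carbon C2 carries one hydrogen, and the internal carbon C4 is joined to a carbon bearing two methyl groups and a cyclopropyl group. In the sulfenic acid `C[S:1][OH:7]`, S1 bears a methyl group and O7, and O7 bears H7. The product as drawn is `CC(C)(C1CC1)[C:4](=[CH2:2])[S@:1](C)=[O:7]`. The step drawn here, read from left to right, is a syn addition of a sulfenic acid to an alkyne over five centres, giving the vinyl sulfoxide. Two bonds form and one breaks. H7 passes from O7 to C2: O7-H7 breaks and C2-H7 forms, placing H7 beside the hydrogen that C2 already carries and leaving a methylene end. C4-S1 forms at the internal carbon, the one joined to the carbon with the two methyl groups and the cyclopropyl group. C2-C4, a triple bond in the alkyne, is drawn as a double bond in the product. The sulfur-oxygen bond, single in the acid, is drawn double in the product. S1 is drawn there as a stereocentre, with C4, O7 and the methyl group around it, and the drawing gives one configuration.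

Every structure stays as optimised in the gas phase; a solvent model changes the energy alone; the barriers told here are electronic energies, all at B3LYP-D3(BJ)/def2-SVP; as its zero a barrier has the separated molecules. The barrier of this step is 7.4 kcal/mol in the gas phase, 10.1 kcal/mol in a conductor-like polarizable continuum model of acetonitrile, and the shift is +2.7 kcal/mol. Looking at all 338 counted steps of this class, the median shift of the barrier is +3.0 kcal/mol; eight of ten lie between +2.3 kcal/mol and +3.7 kcal/mol; this step, itself counted, lies within that span. For a further step that belongs to this class, the estimate of the barrier in the conductor-like model of acetonitrile is the value in the gas phase plus 3.0 kcal/mol, plus or minus 0.7 kcal/mol, the farthest that the span runs from its median; no error of a continuum model is in that margin, only the spread of the shift. Taking this step as the case, 7.4 kcal/mol plus 3.0 kcal/mol is 10.4 kcal/mol; the barrier computed in the conductor-like model of acetonitrile is 10.1 kcal/mol; the gap, 0.3 kcal/mol, lies inside the margin; had nothing been added, 2.7 kcal/mol would lie between the two.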